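Question: for the rearrangement `[H]/[N:7]=[C:8](\C)[CH:4](N)[O:5]O>>C[C:8]1([O:5]O)[NH:7][CH:4]1N`, how does the calculated barrier move when the level of theory is changed while the geometries are kept?

Answer. C4-N7 forms and C8-O5 forms, while C4-O5 breaks. In the reactant `[H]/[N:7]=[C:8](\C)[CH:4](N)[O:5]O` the hydroperoxy group is attached through O5 to C4, the carbon that also bears the amino group. C4 is joined to C8, the imine carbon, which carries the methyl group and is doubly bonded to N7. In the product `C[C:8]1([O:5]O)[NH:7][CH:4]1N` the hydroperoxy group stands on C8. N7 is now bonded to C4 as well as to C8, so a ring of three atoms has closed, made up of C8, N7 and C4. C8-N7 drops to a single bond. At the saddle point the reacting atoms C4, O5, C8 and N7 form a ring of four atoms.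

The saddle point and the minima on both sides of it were optimised at B3LYP-D3(BJ)/def2-SVP in the gas phase. Each of the other levels enters as a single point on those geometries. Two things are open. By how much does the barrier move on going from the level of the geometries to each of the other two? And how high is the barrier at each of the three?

Before any energy is named, the convention: barriers are counted from the minimum at the reactant end of the path; unless something else is named they are given in electronic energy, in the gas phase, at B3LYP-D3(BJ)/def2-SVP.

The shifts come before the barriers themselves. The nearest change keeps the basis set and leaves out the dispersion term: going from B3LYP-D3(BJ)/def2-SVP to B3LYP/def2-SVP//B3LYP-D3(BJ)/def2-SVP, in electronic energy in the gas phase, moves the barrier, counted from the minimum at the reactant end of the path, by 0.3 kcal/mol, which counts as about the same. The other change replaces both the functional and the basis set: going from B3LYP-D3(BJ)/def2-SVP to ωB97M-V/def2-TZVP//B3LYP-D3(BJ)/def2-SVP, in electronic energy in the gas phase, raises the barrier, counted from the minimum at the reactant end of the path, by 1.6 kcal/mol.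

Now the barriers, in the same order of levels. For the level of the geometries the calculation finds a 49.5 kcal/mol barrier in electronic energy above the minimum at the reactant end of the path at B3LYP-D3(BJ)/def2-SVP in the gas phase. Next comes a 49.8 kcal/mol barrier in electronic energy above the minimum at the reactant end of the path at B3LYP/def2-SVP//B3LYP-D3(BJ)/def2-SVP in the gas phase. The third level yields a 51.1 kcal/mol barrier in electronic energy above the minimum at the reactant end of the path at ωB97M-V/def2-TZVP//B3LYP-D3(BJ)/def2-SVP in the gas phase.

The reaction energies are taken in the same order. The step comes out with a reaction energy of 20.9 kcal/mol in electronic energy between the minima at the two ends of the path at B3LYP-D3(BJ)/def2-SVP in the gas phase. The second value is a reaction energy of 20.6 kcal/mol in electronic energy between the minima at the two ends of the path at B3LYP/def2-SVP//B3LYP-D3(BJ)/def2-SVP in the gas phase. The third is a reaction energy of 19.1 kcal/mol in electronic energy between the minima at the two ends of the path at ωB97M-V/def2-TZVP//B3LYP-D3(BJ)/def2-SVP in the gas phase.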